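The bonds to be made in `CC(C)/[CH:1]=[S+:6]/[O-:5].C[C:9](c1ncco1)=[CH2:7]>>CC(C)[C@@H:1]1[S:6][O:5][CH2:7][C@:9]1(C)c1ncco1` are C1-C9 and O5-C7. No bond has to break outright, yet two double bonds are given up: C1-S6 drops to a single bond and C9-C7 drops to a single bond. One reactant, `CC(C)/[CH:1]=[S+:6]/[O-:5]`, is a chain of three atoms. C1 carries an isopropyl group and one hydrogen and is double-bonded to S6; S6 bears a formal positive charge and a single bond to O5, which bears a formal negative charge. The other reactant, `[CH2:7]=[C:9](C)c1ncco1`, is an alkene: C7 is a methylene end, and C9 carries a methyl group and an oxazole ring, joined through the ring carbon that lies between the ring nitrogen and the ring oxygen. Each end of the chain has to meet one carbon of the alkene. The drawn product settles which: C1 joins C9 and O5 joins C7, so the chain spans the two alkene carbons. The ring of `CC(C)[C@@H:1]1[S:6][O:5][CH2:7][C@:9]1(C)c1ncco1` closes through C1, S6, O5, C7 and C9, five atoms, three from one reactant and two from the other, with sulfur and oxygen as neighbours.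

Counting bonds atom by atom gives the same account. C1 trades its second bond to S6 for the bond to C9. C9 trades its second bond to C7 for that same bond, and C7 takes up the bond to O5. S6 ends with two single bonds, to C1 and to O5, and O5 ends with two, to S6 and to C7, so both formal charges are gone. C9 ends with four carbon neighbours: C1, C7, the methyl carbon and the oxazole ring carbon. C1 and C9 are both stereocentres as drawn. The oxazole ring is the same on both sides of the reaction. At the transition state the reacting atoms form a ring of five atoms, in the exo arrangement. Endo and exo go by the alkene's methyl group here, and not by its aryl group. How high is this saddle point?

Energies are electronic, at B3LYP-D3(BJ)/def2-SVP; the barrier is counted from the complex of the two partners; each number in a solvent rests on single points at the gas-phase geometries and is set against the gas phase; 0.5 kcal/mol or less counts as about the same. The calculation gives this step a barrier of 15.6 kcal/mol in the gas phase. For acetonitrile, the conductor-like model raises the barrier by 1.7 kcal/mol; SMD raises it by 0.9 kcal/mol. For toluene, the conductor-like model raises the barrier by 0.9 kcal/mol; SMD raises it by 0.4 kcal/mol: the second counts as about the same as in the gas phase. Acetonitrile leaves the barrier 0.8 kcal/mol above where toluene leaves it, both in the conductor-like model. By charge is meant the IAO charge. The labelled atoms are C1, S6 and O5 of one reactant and C7 and C9 of the other; at them C1-C9 and O5-C7 form, C1-S6 and C9-C7 drop to single bonds, and S6-O5 stands as a single bond on both sides as drawn. The labelled atoms bear 0.56 e less charge, whatever its sign, at the transition state than at the reactant end of the path. Take 100 steps computed alike whose labelled atoms bear over 0.10 e less charge, signs aside, at the transition state: acetonitrile in the conductor-like model lowers the barrier in 30 of them, leaves it about the same in 35 and raises it in 35; this step is among the 35 with the higher barrier; in SMD acetonitrile raises this step's barrier. The def2-SVP basis is too small for the bonds of oxidised sulfur. With the geometries unchanged, a better level, ωB97M-V/def2-TZVP, gives this step a gas-phase barrier of 24.4 kcal/mol.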